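Start with the groups at the reacting atoms in `[H]/[N:9]=[CH:5]/[C:7](C)(C)[CH2:4][NH:8]N>>C[C:7](C)=[CH:5][NH2:9].N[N:8]=[CH2:4]`. What sits on them? C7 carries two methyl groups, N8 carries an amino group and H8, C4 is a methylene carbon, and C5 and N9 each carry one hydrogen. In this step, as in every member of its class, a hydrogen-nitrogen bond forms, a carbon-carbon bond breaks, a hydrogen-nitrogen bond breaks, a carbon-carbon single bond becomes a double bond, a carbon-nitrogen single bond becomes a double bond and a carbon-nitrogen double bond becomes a single bond; the members are steps that start from one molecule, all from a public data set and recomputed here. For the class it counts which bonds change and which of them share an atom, nothing else in the molecule; no member has more than 10 non-hydrogen atoms. What kind of molecule is the reactant? It is one open chain with an imine at one end, the double bond N9-C5, and a hydrazine at the other, where N8 is bonded to the amino nitrogen. Between the two ends stands C7, bonded to C5 and to C4, and C4 is bonded to N8. Where does H8 go? It passes from N8 to N9: N9-H8 forms and H8-N8 breaks in the same step. Which bond cuts the chain? C7-C4 breaks, and one molecule becomes two. At the saddle point the reacting atoms N9, C5, C7, C4, N8 and H8 form a ring of six atoms. What is new in the products? One of them, `C[C:7](C)=[CH:5][NH2:9]`, is an enamine with a double bond between C7 and C5, and N9 now bears two hydrogens; the other, `[CH2:4]=[N:8]N`, has its methylene carbon C4 double-bonded to N8, which now bears the amino group alone. Electronic energies in the gas phase, barriers from the minimum at the reactant end of the path; both levels on geometries from B3LYP-D3(BJ)/def2-SVP. The barrier of this step: 35.1 kcal/mol at B3LYP/def2-SVP; 34.9 kcal/mol at B3LYP-D3(BJ)/def2-SVP; the move, -0.2 kcal/mol. Eight of ten of the 46 steps of its class computed alike show a move between -1.4 kcal/mol and -0.2 kcal/mol, with a median of -0.7 kcal/mol: this step lies at the upper edge of that span. The barrier at B3LYP-D3(BJ)/def2-SVP of a next step computed alike is estimated by its barrier at B3LYP/def2-SVP with the class's median added, give or take 0.7 kcal/mol: of the steps counted, eight of ten or more bear that out. Left as it stands, this step's 35.1 kcal/mol at B3LYP/def2-SVP lies 0.2 kcal/mol from its barrier at B3LYP-D3(BJ)/def2-SVP; the class's median added gives a sum of 34.4 kcal/mol, 0.5 kcal/mol away: within the allowance; here the barrier at B3LYP/def2-SVP taken as it is lies nearer than the sum. This step belongs to the 46 steps counted. On the same geometries the more reliable ωB97M-V/def2-TZVP gives this step a barrier of 42.7 kcal/mol.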